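Let us begin with what the forecaster has in front of it: the two structures, the bonds that change, the level, the medium and the question. It sees no number of the calculation, so we keep the numbers off the board for now and draw the reaction first. Here it is: `Clc1ccc([CH:9]=[N+:4]=[N-:7])cc1.FC(F)(F)C[C:3]#[CH:6]>>FC(F)(F)C[C:3]1=[CH:6][N:7]=[N:4][C@H:9]1c1ccc(Cl)cc1`.

The step drawn here, read from left to right, is a 1,3-dipolar cycloaddition of a diazo compound to an alkyne.

Partner A is `[N-:7]=[N+:4]=[CH:9]c1ccc(Cl)cc1`, which bears N4, N7 and C9, and partner B is `[CH:6]#[C:3]CC(F)(F)F`, which bears C3 and C6.

Let us read the drawing slowly. C9 carries a para-chlorophenyl ring and one hydrogen. C3 carries the methylene that leads to the trifluoromethyl group, and C6 is the terminal carbon with its hydrogen. Two bonds form, C9-C3 and N7-C6, and the drawn product has a five-membered ring of C9, C3, C6, N7 and N4.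

Now we try to think along with the forecaster, and we take the barrier to begin with. The forecaster reasoned that the para-chlorophenyl ring would spread the charge on C9 and raise the barrier slightly. It thought that the trifluoromethyl group would draw electron density from the alkyne and help a little. It judged the alkyne to be unactivated by conjugation. It therefore expected a barrier somewhat above those of strongly activated alkynes.

The next corner of the board is for the two contacts at the saddle point. The forecaster reasoned that C9 would stand closer to C3 than N7 to C6. It thought that C9 would be the softer terminus and that C3 would be the more electrophilic alkyne carbon. It argued that N7 would be the less nucleophilic end and that C6 would be the less electrophilic carbon. The forecaster concluded that both bonds would still be stretched at the saddle point and that the transition state would be early.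

Now we turn to the calculation and fix our conventions: what follows is electronic energy at ωB97X-D/def2-TZVP on geometries from B3LYP-D3(BJ)/def2-SVP in the gas phase, with each barrier counted from the complex of the two partners, wherever nothing else is named.

How high is the saddle point? Going through the methods one by one, on the geometries optimised at B3LYP-D3(BJ)/def2-SVP, the saddle point's and those of the minima on both sides, the barrier in electronic energy above the complex of the two partners in the gas phase comes to 19.0 kcal/mol at B3LYP-D3(BJ)/def2-SVP, 18.1 kcal/mol at PBE0-D3(BJ)/def2-SVP, 19.1 kcal/mol at PBE0-D3(BJ)/def2-TZVP, 21.9 kcal/mol at ωB97M-V/def2-TZVP and 23.9 kcal/mol at ωB97X-D/def2-TZVP.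

The blind forecast of 22.0 kcal/mol for the barrier in electronic energy above the complex of the two partners at ωB97X-D/def2-TZVP//B3LYP-D3(BJ)/def2-SVP in the gas phase lies 1.9 kcal/mol under the calculated value and counts as a hit.

Past the saddle point we write down a -46.3 kcal/mol reaction energy at ωB97X-D/def2-TZVP//B3LYP-D3(BJ)/def2-SVP in the gas phase, in electronic energy, between the minima at the two ends of the path.

Let us go back to the saddle point and look at its geometry. There the reacting atoms C9, C3, C6, N7 and N4 form a ring of five atoms. On the carbon side, the optimised structure has C9-C3 at 2.28 Å at the transition state.

The forecast of 2.22 Å for C9-C3 is 0.06 Å shorter than the calculated value and counts as a hit.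

For comparison, we note C9-C3 at 1.51 Å at the product end of the path. On the nitrogen side, the saddle point has N7-C6 at 2.24 Å at the transition state.

The forecast of 2.52 Å for N7-C6 is 0.28 Å longer than the calculated value.

For the same bond we note N7-C6 at 1.43 Å at the product end of the path.

Next we ask what it costs to bring each partner into the shape it has at the saddle point. The electronic distortion energy of partner A at B3LYP-D3(BJ)/def2-SVP in the gas phase, 17.6 kcal/mol, is larger than that of partner B, 11.5 kcal/mol. Against that we set an electronic interaction energy of -19.0 kcal/mol between the two distorted partners at the transition state at B3LYP-D3(BJ)/def2-SVP in the gas phase.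

What about the frontier orbitals of the two partners on their own? Partner A has the HOMO of partner A at -5.7 eV at B3LYP-D3(BJ)/def2-SVP and the LUMO of partner A at -1.8 eV at B3LYP-D3(BJ)/def2-SVP. Partner B has the HOMO of partner B at -7.9 eV at B3LYP-D3(BJ)/def2-SVP and the LUMO of partner B at 0.5 eV at B3LYP-D3(BJ)/def2-SVP. Across the pair, the gap from the HOMO of partner A to the LUMO of partner B at B3LYP-D3(BJ)/def2-SVP, 6.2 eV, and the gap from the HOMO of partner B to the LUMO of partner A at B3LYP-D3(BJ)/def2-SVP, 6.1 eV, are about the same.

Let us move on to electrons and bonds, with one more convention: the charges are IAO charges and the bond orders are of Wiberg's kind, in the IAO basis, at B3LYP-D3(BJ)/def2-SVP.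

How much charge crosses between the partners? In the calculation, partner A has given up 0.09 e of charge at the transition state, and partner B has taken up 0.09 e of charge at the transition state.

Now the two new bonds, side by side on the board: the bond order of C9-C3 at the transition state, 0.28, and that of N7-C6, 0.29, are about the same. Elsewhere in the ring we read a bond order of 1.27 for C9-N4 at the transition state, a bond order of 2.55 for C3-C6 and a bond order of 2.28 for N7-N4.

How far have the new bonds come? C9-C3 has covered 29% of the way to its product bond order, and N7-C6 has covered 26% of the way to its product bond order. The two forming bonds have made 27% of their change in bond order on average. C9-C3 and N7-C6 are about equally far along at the transition state. Along the path the bonds change in one stage.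

Where on the path does this place the saddle point? The blind forecast that the transition state would be early holds: the transition state is early.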